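On the board we have `O=c1o[cH:2][cH:3][cH:9][cH:5]1.COC(=O)[C:1](SC)=[CH2:8]>>COC(=O)[C@@:1]1(SC)[C@@H:2]2OC(=O)[C@@H:5]([CH:9]=[CH:3]2)[CH2:8]1`, and the two bonds we have to make are C5-C8 and C2-C1. The step drawn here, read from left to right, is a Diels-Alder reaction of a 2-pyrone with an alkene. Drawn this way, no bond breaks outright: C8-C1 drops to a single bond, C3-C2 and C5-C9 each drop to a single bond, and C9-C3 rises to a double bond. C1 carries the ester group and the methylthio group, and C8 is the methylene end of the alkene.

We want to say how high the saddle point between these structures lies. What do we write beside it when somebody asks for the barrier? How does that number move when we change the kind of energy, and how when we change the level or the medium?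

Let us fix a reference for the discussion. Unless something else is named, an energy here is an electronic energy at ωB97M-V/def2-TZVP on geometries from B3LYP-D3(BJ)/def2-SVP in the gas phase, and a barrier is counted from the separated molecules. The calculation assigns this saddle point a barrier of 18.6 kcal/mol in electronic energy above the separated molecules at ωB97M-V/def2-TZVP//B3LYP-D3(BJ)/def2-SVP in the gas phase.

Now we walk on from the bare electronic energy, one term at a time. Bringing in the zero-point term, we write down a barrier of 19.9 kcal/mol in electronic energy with zero-point energy above the separated molecules at ωB97M-V/def2-TZVP//B3LYP-D3(BJ)/def2-SVP in the gas phase. Next on the board comes a barrier of 19.4 kcal/mol in enthalpy above the separated molecules at ωB97M-V/def2-TZVP//B3LYP-D3(BJ)/def2-SVP in the gas phase. The free energy is the next entry, and for it we write a barrier of 33.7 kcal/mol in free energy (harmonic, 1 atm) above the separated molecules at ωB97M-V/def2-TZVP//B3LYP-D3(BJ)/def2-SVP in the gas phase. Treating the low modes after Grimme, we arrive at a barrier of 34.1 kcal/mol in free energy (low modes after Grimme, 1 atm) above the separated molecules at ωB97M-V/def2-TZVP//B3LYP-D3(BJ)/def2-SVP in the gas phase.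

For dissolved molecules, the standard state is the reference concentration at which each species is taken to stand, and a free energy refers to that concentration. With that change of reference, the harmonic treatment gives a barrier of 31.8 kcal/mol in free energy (harmonic, 1 M) above the separated molecules at ωB97M-V/def2-TZVP//B3LYP-D3(BJ)/def2-SVP in the gas phase. The Grimme treatment, on the same reference, gives a barrier of 32.2 kcal/mol in free energy (low modes after Grimme, 1 M) above the separated molecules at ωB97M-V/def2-TZVP//B3LYP-D3(BJ)/def2-SVP in the gas phase.

Now we keep the same geometries and turn to other levels. The barrier in electronic energy above the separated molecules in the gas phase, always with the saddle point and the minima on both sides as optimised at B3LYP-D3(BJ)/def2-SVP, comes to 12.6 kcal/mol at B3LYP-D3(BJ)/def2-SVP, 9.5 kcal/mol at PBE0-D3(BJ)/def2-SVP, 21.4 kcal/mol at ωB97X-D/def2-TZVP and 18.6 kcal/mol at ωB97M-V/def2-TZVP. Taken one at a time, going from B3LYP-D3(BJ)/def2-SVP to PBE0-D3(BJ)/def2-SVP//B3LYP-D3(BJ)/def2-SVP, in electronic energy in the gas phase, lowers the barrier, counted from the separated molecules, by 3.1 kcal/mol. For the other pair, going from B3LYP-D3(BJ)/def2-SVP to ωB97X-D/def2-TZVP//B3LYP-D3(BJ)/def2-SVP, in electronic energy in the gas phase, raises the barrier, counted from the separated molecules, by 8.8 kcal/mol.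

What remains is the surrounding medium, and we take the four continuum treatments one by one. To begin, going from the gas phase to a conductor-like polarizable continuum model of toluene at B3LYP-D3(BJ)/def2-SVP, in electronic energy, raises the barrier, counted from the separated molecules, by 1.1 kcal/mol. Beside it, going from the gas phase to the SMD (solvation model based on density) continuum model of toluene at B3LYP-D3(BJ)/def2-SVP, in electronic energy, raises the barrier, counted from the separated molecules, by 1.1 kcal/mol. Turning to the other solvent, going from the gas phase to a conductor-like polarizable continuum model of acetonitrile at B3LYP-D3(BJ)/def2-SVP, in electronic energy, raises the barrier, counted from the separated molecules, by 2.1 kcal/mol. And with the last model, going from the gas phase to the SMD (solvation model based on density) continuum model of acetonitrile at B3LYP-D3(BJ)/def2-SVP, in electronic energy, raises the barrier, counted from the separated molecules, by 1.5 kcal/mol.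

Where does the step lead? We write down a reaction energy in electronic energy between the minima at the two ends of the path at B3LYP-D3(BJ)/def2-SVP in the gas phase that comes to -10.3 kcal/mol. We also have a reaction energy in electronic energy between the minima at the two ends of the path at ωB97M-V/def2-TZVP//B3LYP-D3(BJ)/def2-SVP in the gas phase that comes to -18.0 kcal/mol.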